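Put yourself in the forecaster's seat for a moment. What could it see? The drawn reactant `C/[C:7](O)=[C:4](\N)[CH2:6][CH:5]=O`, the drawn product `C[C@:7]1(O)[C@@:4](N)([CH:5]=O)[CH2:6]1`, and the list of bonds that change. What could it not see? Any energy, any length, any bond order from the calculation.

Read the structures yourself. In the reactant, C7 bears a methyl group and a hydroxyl group, C4 bears an amino group, and the two are joined by a double bond. C4 is bonded to the methylene carbon C6, which in turn holds the formyl carbon C5. In the product C4, C6 and C7 make a three-membered ring, and the formyl group stands on C4. So C6-C5 breaks, C4-C5 forms, C6-C7 forms, and C7-C4 drops to a single bond.

How did the forecaster get from there to its guesses? The forecaster reasoned that a carbon shift across a double bond in a neutral closed-shell molecule should be costly, and that the closing of a small ring in the same step should add to the cost. It thought that the amino and hydroxyl groups could help, but it judged the formyl carbon a poor migrating group. The forecaster therefore expected a very high barrier. It reasoned that the product should be less stable than the reactant, so that the transition state should be late. For a late transition state it expected C6-C5 to be stretched beyond a normal single bond. It expected the ring-closing C6-C7 to be fairly developed already.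

Now the calculation, starting with geometry. Where does the ring-closing bond stand? The optimised saddle point has C6-C7 at 2.13 Å at the transition state, and the forecast of 1.98 Å for C6-C7 came out 0.15 Å too short, which counts as a hit. And the bond to the migrating formyl carbon? Here the same structure shows C6-C5 at 1.54 Å, beside C6-C5 at 1.52 Å at the reactant end of the path. On this length, the blind forecast of 2.10 Å for C6-C5 at the transition state came out 0.56 Å too long.

How high is the climb? One convention is needed before any energy: barriers are counted from the minimum at the reactant end of the path; unless something else is named they are given in electronic energy, in the gas phase, at ωB97M-V/def2-TZVP//B3LYP-D3(BJ)/def2-SVP. Then, with the saddle point and the minima on both sides kept as optimised at B3LYP-D3(BJ)/def2-SVP, the barrier in electronic energy above the minimum at the reactant end of the path in the gas phase comes to 66.8 kcal/mol at B3LYP-D3(BJ)/def2-SVP, 64.5 kcal/mol at M06-2X/def2-TZVP and 65.5 kcal/mol at ωB97M-V/def2-TZVP. The blind forecast of 62.0 kcal/mol for the barrier in electronic energy above the minimum at the reactant end of the path at ωB97M-V/def2-TZVP//B3LYP-D3(BJ)/def2-SVP in the gas phase came out 3.5 kcal/mol too low.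

That leaves the look of the transition state, and you need one definition for it: by bond order is meant the Wiberg bond order in the IAO basis, by charge the IAO charge, at B3LYP-D3(BJ)/def2-SVP. Take the bonds one at a time. C4-C5 stands at 68% of its change in bond order at the transition state. C6-C7 stands at 39% of its change in bond order, and C6-C5 stands at 10% of its change in bond order. On average the three forming and breaking bonds stand at 39% of their change in bond order. As to where the saddle point lies along the way, the blind forecast that the transition state would be late does not hold: this is an early transition state.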